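Let us put the step on the board and start from its bonds: `c1ccc(C[C@@H:2]2[CH:4]=[CH:6][O:5]2)cc1>>c1ccc(C/[CH:2]=[CH:4]/[CH:6]=[O:5])cc1`. O5-C2 breaks. O5-C6 rises to a double bond, C4-C2 rises to a double bond, and C6-C4 drops to a single bond. The molecule on the left carries a four-membered ring holding one oxygen, with a benzyl group on the ring, and the molecule on the right is an open chain ending in an aldehyde.

The step drawn here, read from left to right, is a four-electron ring opening of a 2H-oxete.

Now to the word barrier, which we all use so easily. How high does the saddle point stand? When we quote that height, which kind of energy do we mean, and from which point do we count?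

We settle a convention: barriers are counted from the reactant at its lowest located minimum; unless something else is named they are given in electronic energy, in the gas phase, at ωB97M-V/def2-TZVP//B3LYP-D3(BJ)/def2-SVP. We write up a 25.8 kcal/mol barrier in electronic energy above the reactant at its lowest located minimum at ωB97M-V/def2-TZVP//B3LYP-D3(BJ)/def2-SVP in the gas phase.

Now we walk through the kinds of energy, one at a time, beginning from that bare electronic energy. Zero-point energy enters, and the board carries a 24.0 kcal/mol barrier in electronic energy with zero-point energy above the reactant at its lowest located minimum at ωB97M-V/def2-TZVP//B3LYP-D3(BJ)/def2-SVP in the gas phase. For enthalpy we note a 24.1 kcal/mol barrier in enthalpy above the reactant at its lowest located minimum at ωB97M-V/def2-TZVP//B3LYP-D3(BJ)/def2-SVP in the gas phase. The free energy entry is a 23.8 kcal/mol barrier in free energy (harmonic, 1 atm) above the reactant at its lowest located minimum at ωB97M-V/def2-TZVP//B3LYP-D3(BJ)/def2-SVP in the gas phase. Going from electronic energy to free energy (harmonic, 1 atm) at B3LYP-D3(BJ)/def2-SVP in the gas phase lowers the barrier, counted from the reactant at its lowest located minimum, by 2.0 kcal/mol.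

The treatment of low modes after Grimme gives each vibration an entropy between that of a harmonic oscillator and that of a free rotor, the softer the vibration the closer to the rotor, while zero-point energy and enthalpy stay harmonic. With that treatment we put down a 23.9 kcal/mol barrier in free energy (low modes after Grimme, 1 atm) above the reactant at its lowest located minimum at ωB97M-V/def2-TZVP//B3LYP-D3(BJ)/def2-SVP in the gas phase.

Next we change the standard state for both free energies. The harmonic entry becomes a 23.8 kcal/mol barrier in free energy (harmonic, 1 M) above the reactant at its lowest located minimum at ωB97M-V/def2-TZVP//B3LYP-D3(BJ)/def2-SVP in the gas phase. Beside it we write a 23.9 kcal/mol barrier in free energy (low modes after Grimme, 1 M) above the reactant at its lowest located minimum at ωB97M-V/def2-TZVP//B3LYP-D3(BJ)/def2-SVP in the gas phase.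

From where do we count? There is one molecule on the left of the arrow, so we have no pair of partners to separate. The path itself offers a count of its own, and we write a 25.8 kcal/mol barrier in electronic energy above the minimum at the reactant end of the path at ωB97M-V/def2-TZVP//B3LYP-D3(BJ)/def2-SVP in the gas phase.

Where does the step lead? The step has a reaction energy of -23.8 kcal/mol in electronic energy between the minima at the two ends of the path at ωB97M-V/def2-TZVP//B3LYP-D3(BJ)/def2-SVP in the gas phase. The calculation also has a reaction energy of -27.6 kcal/mol in electronic energy between the minima at the two ends of the path at B3LYP-D3(BJ)/def2-SVP in the gas phase.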